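Notes to self on the nitrile oxide plus enal case. On seeing the structures, the forecaster thought of a dipolar cycloaddition that closes a five-membered ring. The forecaster judged both reacting molecules to be electron-poor: one was thought to be drained by its cyano group, and the other was thought to be drained by the aldehyde and the trifluoromethyl group. The forecaster reasoned that neither frontier-orbital pairing would then stand out, so the barrier should come out moderate when counted from the complex. The forecaster argued that losing the conjugation of the enal should add to that cost.

On geometry, the forecaster expected the carbon-carbon contact to be the tighter of the two new contacts at the saddle point. It reasoned that the oxygen end of the dipole would be a weak nucleophile here, and that the carbon next to the aldehyde would be reluctant to give up its conjugation. The carbon-oxygen contact was therefore expected to stay the longer one. On the position of the saddle point, the forecaster reasoned that a cycloaddition of this kind should release much energy, so the transition state should be early.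

Now the bookkeeping before any numbers. The reaction as drawn is `N#C[C:2]#[N+:1][O-:7].O=C/[CH:9]=[CH:4]/C(F)(F)F>>N#C[C:2]1=[N:1][O:7][C@H:9](C=O)[C@H:4]1C(F)(F)F`. For the names used below, partner A is `N#C[C:2]#[N+:1][O-:7]`, which bears N1, C2 and O7, and partner B is `O=C/[CH:9]=[CH:4]/C(F)(F)F`, which bears C4 and C9. Two bonds form, C2-C4 and O7-C9. The cyano group stands on C2, the trifluoromethyl group on C4 and the aldehyde group on C9. In the product the ring runs through C2, N1, O7, C9 and C4, so it has five members. The reacting atoms at the transition state likewise make a ring of five atoms, and the aldehyde carbonyl group is s-cis to the reacting double bond.

What does the saddle point look like? The optimised structure has a single imaginary frequency of 385i cm-1, and along the path the bonds change in one stage. Start with the carbon-carbon contact: the calculation finds C2-C4 measuring 2.19 Å at the transition state, against C2-C4 measuring 1.52 Å at the product end of the path. On that length, the blind forecast of 2.20 Å for C2-C4 at the transition state is 0.01 Å longer than the calculated value and counts as a hit. The carbon-oxygen contact comes next, with O7-C9 measuring 2.35 Å, to be set beside O7-C9 measuring 1.45 Å at the product end of the path. The blind forecast of 2.42 Å for O7-C9 at the transition state is 0.07 Å longer than the calculated value and counts as a hit.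

How far have the bonds come? A convention to fix here: bond orders are Wiberg bond orders in the IAO basis, at B3LYP-D3(BJ)/def2-SVP. In these terms C2-C4 has made 31% of its change in bond order at the transition state, and O7-C9 has made 21% of its change in bond order. For the pair, the two forming bonds have made 26% of their change in bond order on average. The bonds already present in the two molecules have moved too: the computed structure shows C2-N1 with a bond order of 1.99, C4-C9 with a bond order of 1.57 and N1-O7 with a bond order of 1.49. Regarding where the saddle point sits on the path, the blind forecast that the transition state would be early holds: the saddle point is early.

Energies now, and the convention for them: energies are given in electronic energy at ωB97M-V/def2-TZVP//B3LYP-D3(BJ)/def2-SVP in the gas phase, unless something else is named, and a barrier is counted from the complex of the two partners. Between the two ends of the path the computation yields a reaction energy of -45.1 kcal/mol in electronic energy between the minima at the two ends of the path at ωB97M-V/def2-TZVP//B3LYP-D3(BJ)/def2-SVP in the gas phase. Worth keeping for later is the split of the cost of reaching the saddle point: the electronic distortion energy of partner A at B3LYP-D3(BJ)/def2-SVP in the gas phase, 18.1 kcal/mol, is larger than that of partner B, 5.9 kcal/mol. Against that stands an electronic interaction energy of -15.9 kcal/mol between the two distorted partners at the transition state at B3LYP-D3(BJ)/def2-SVP in the gas phase. The frontier orbitals give a gap of 5.6 eV from the HOMO of partner A to the LUMO of partner B at B3LYP-D3(BJ)/def2-SVP and a gap of 5.4 eV from the HOMO of partner B to the LUMO of partner A at B3LYP-D3(BJ)/def2-SVP. A note on the functionals, for whenever I compare this case with others: the barrier in electronic energy above the complex of the two partners in the gas phase, always with the saddle point and the minima on both sides as optimised at B3LYP-D3(BJ)/def2-SVP, comes to 13.2 kcal/mol at B3LYP-D3(BJ)/def2-SVP, 13.4 kcal/mol at PBE0-D3(BJ)/def2-TZVP, 16.5 kcal/mol at ωB97X-D/6-311+G(d,p), 17.1 kcal/mol at ωB97X-D/def2-TZVP and 15.3 kcal/mol at ωB97M-V/def2-TZVP. For the height of the climb itself, the blind forecast of 14.5 kcal/mol for the barrier in electronic energy above the complex of the two partners at ωB97M-V/def2-TZVP//B3LYP-D3(BJ)/def2-SVP in the gas phase lies 0.8 kcal/mol under the calculated value and counts as a hit.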